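How do these two molecules join up, and how far has each new bond come by the top of the barrier?

Let us read the drawing first: `C[C:2](=[O:5])/[CH:9]=[CH:8]/Cl.c1coc([CH:7]=[CH2:3])c1>>C[C:2]1=[CH:9][C@@H:8](Cl)[CH2:3][C@H:7](c2ccco2)[O:5]1`. C8 carries the chlorine and is double-bonded to C9. C9 is joined to the carbonyl carbon C2, which holds O5 and a methyl group. In the other partner, C7 carries the furan ring and is double-bonded to the methylene end C3. Two bonds form, C8-C3 and O5-C7. In the drawn product, C9-C2 rises to a double bond, while C8-C9, C2-O5 and C3-C7 each drop to a single bond.

The step drawn here, read from left to right, is a hetero-Diels-Alder reaction of a heterodiene with an alkene.

Now for what a forecaster would draw from these structures alone. The forecaster reasoned that the carbonyl group and the chlorine would make C8 the most electrophilic end of the heterodiene. It reasoned that the furan ring would make C3 the most nucleophilic carbon of the vinyl group. The forecaster expected C8-C3 to form ahead of O5-C7, with the weaker oxygen nucleophile closing its bond only after that. The forecaster judged the conjugation too weak to give an intermediate, so the path should run in one stage. The forecaster expected a barrier lower than for an unactivated pair because the partners looked well matched. The transition state should be early, with the carbon-oxygen distance still long.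

Let us fix our terms before following the path: unless something else is named, an energy here is an electronic energy at B3LYP-D3(BJ)/def2-SVP in the gas phase and a barrier is counted from the complex of the two partners. Also, by bond order is meant the Wiberg bond order in the IAO basis.

Watch C8-C3 and O5-C7 along the stretch: at 1% of the stretch of the path in which the bonds change, the electronic energy at B3LYP-D3(BJ)/def2-SVP in the gas phase is 8.5 kcal/mol above the complex of the two partners, with C8-C3 at 2.56 Å (bond order 0.07), O5-C7 at 2.60 Å (0.03).

Where does the transition state lie? The transition state lies at 37% of the stretch of the path in which the bonds change. The calculation gives a 26.4 kcal/mol barrier at ωB97M-V/def2-TZVP//B3LYP-D3(BJ)/def2-SVP in the gas phase, in electronic energy, above the complex of the two partners, and beside it a 20.4 kcal/mol barrier at B3LYP-D3(BJ)/def2-SVP in the gas phase, in electronic energy, above the complex of the two partners. The blind forecast of 17.0 kcal/mol for the barrier in electronic energy above the complex of the two partners at B3LYP-D3(BJ)/def2-SVP in the gas phase came out 3.4 kcal/mol too low. Turning to the position of this saddle point, the blind forecast that the transition state would be early holds: judged by how far the bond changes have come at the transition state, 36% on average (under 40% early, over 60% late), the transition state is early; the per cent of the stretch says where it lies on the way, which is another measure.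

Do C8-C3 and O5-C7 change together or one after the other? The blind forecast that C8-C3 would change before O5-C7 along the path holds: along the path C8-C3 changes before O5-C7. In figures, C8-C3 has made half of its change by 36% of the stretch of the path in which the bonds change, and O5-C7 has made half of its change by 65% of that stretch.

The blind forecast that the path would run in one stage holds: the path has a single stage.

Turn to C8-C3 and O5-C7 once more: at 98% of the stretch of the path in which the bonds change, the electronic energy at B3LYP-D3(BJ)/def2-SVP in the gas phase is 7.2 kcal/mol below the complex of the two partners, with C8-C3 at 1.53 Å (bond order 0.98), O5-C7 at 1.55 Å (0.85).

The path goes on beyond the point at 98% of that stretch: the energy there is still 14.1 kcal/mol above the minimum at the product end of the path. The step as a whole has a reaction energy of -21.3 kcal/mol at B3LYP-D3(BJ)/def2-SVP in the gas phase, in electronic energy, between the minima at the two ends of the path.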